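Start with what sits where in `CO/[CH:3]=[CH:1]/[CH:9]=[CH2:8].O=C1C[C:4](=[CH2:7])C(=O)O1>>CO[C@H:3]1[CH:1]=[CH:9][CH2:8][C@@:4]2(CC(=O)OC2=O)[CH2:7]1`. A methoxy group sits on C3, which ends the chain C3, C1, C9, C8, and C8 is a bare methylene end. What about the other molecule? C7 is a bare methylene end as well, double-bonded to C4. C4 belongs to a five-membered ring, with a carbonyl group right beside it and a ring methylene on its other side.

Which bonds must change? C8-C4 forms, and C3-C7 forms. C9-C1 rises to a double bond, while C8-C9 and C1-C3 drop to a single bond. C4-C7 drops to a single bond too. The step drawn here, read from left to right, is a Diels-Alder reaction. The reacting atoms form a ring of six atoms at the transition state, and the path is exo.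

How high should the barrier be? The methoxy group should raise the filled orbital of the diene, and the carbonyl group should lower the empty orbital of the alkene. The forecaster reasoned that this pairing would lower the barrier somewhat. It expected the quaternary centre forming at C4 to raise the barrier again. And the energy of the whole step? The forecaster reasoned that trading two pi bonds for two sigma bonds would make the step strongly exothermic. It expected the lost conjugation of the diene to trim that a little.

So what does the calculation say? Barriers are counted from the separated molecules; unless something else is named they are given in electronic energy, in the gas phase, at ωB97M-V/def2-TZVP//B3LYP-D3(BJ)/def2-SVP. For this saddle point you get a 17.7 kcal/mol barrier in electronic energy above the separated molecules at ωB97M-V/def2-TZVP//B3LYP-D3(BJ)/def2-SVP in the gas phase. On the height of the climb, the blind forecast of 17.0 kcal/mol for the barrier in electronic energy above the separated molecules at ωB97M-V/def2-TZVP//B3LYP-D3(BJ)/def2-SVP in the gas phase came out 0.7 kcal/mol too low, which counts as a hit.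

What if you start from the complex of the two molecules? Then the same saddle point carries a 19.7 kcal/mol barrier in electronic energy above the complex of the two partners at ωB97M-V/def2-TZVP//B3LYP-D3(BJ)/def2-SVP in the gas phase. How far apart do the two zeros lie on the geometry's own method? Counted from the complex of the two partners the barrier in electronic energy at B3LYP-D3(BJ)/def2-SVP in the gas phase is 3.8 kcal/mol higher than counted from the separated molecules. Keep basis-set superposition in mind: with a double-zeta basis, partners that sit close use each other's basis functions, so the complex and the saddle point both come out a few kcal/mol too low relative to the separated molecules.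

Now keep the geometries and change only the method. On the geometries optimised at B3LYP-D3(BJ)/def2-SVP, the saddle point's and those of the minima on both sides, the barrier in electronic energy above the separated molecules in the gas phase comes to 11.4 kcal/mol at B3LYP-D3(BJ)/def2-SVP, 13.8 kcal/mol at M06-2X/6-31G(d), 17.0 kcal/mol at ωB97X-D/6-311+G(d,p) and 17.7 kcal/mol at ωB97M-V/def2-TZVP. How much does each method shift the count? Set against B3LYP-D3(BJ)/def2-SVP, M06-2X/6-31G(d)//B3LYP-D3(BJ)/def2-SVP raises the barrier, counted from the separated molecules, by 2.4 kcal/mol, both in electronic energy in the gas phase. Next, set against B3LYP-D3(BJ)/def2-SVP, ωB97X-D/6-311+G(d,p)//B3LYP-D3(BJ)/def2-SVP raises the barrier, counted from the separated molecules, by 5.6 kcal/mol, both in electronic energy in the gas phase.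

Where does the step lead? The calculation finds a reaction energy of -43.2 kcal/mol in electronic energy between the separate, relaxed molecules of the two sides at ωB97M-V/def2-TZVP//B3LYP-D3(BJ)/def2-SVP in the gas phase. The blind forecast of -38.0 kcal/mol for the reaction energy in electronic energy between the separate, relaxed molecules of the two sides at ωB97M-V/def2-TZVP//B3LYP-D3(BJ)/def2-SVP in the gas phase came out 5.2 kcal/mol too high. The path has a reaction energy of -41.3 kcal/mol in electronic energy between the minima at the two ends of the path at ωB97M-V/def2-TZVP//B3LYP-D3(BJ)/def2-SVP in the gas phase. It also has a reaction energy of -36.7 kcal/mol in electronic energy between the minima at the two ends of the path at B3LYP-D3(BJ)/def2-SVP in the gas phase.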